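The forecaster looked at `[CH2:8]=[S+:1][O-:6].C/[CH:4]=[CH:3]\c1cccnc1>>C[C@H:4]1[O:6][S:1][CH2:8][C@H:3]1c1cccnc1` and thought first that the two alkene carbons were not equivalent. C3 carries the pyridyl ring and C4 a methyl group. The step drawn here, read from left to right, is a 1,3-dipolar cycloaddition of a sulfine (a thiocarbonyl oxide) to an alkene. Partner A is `[CH2:8]=[S+:1][O-:6]`, which bears S1, O6 and C8, and partner B is `C/[CH:4]=[CH:3]\c1cccnc1`, which bears C3 and C4. Two bonds form, C8-C3 and O6-C4, and a five-membered ring closes.

The forecaster reasoned that C8 was the end of the sulfine most willing to bond. It reasoned that the pyridyl ring would let C3 accept partial bonding. The contact from O6 to the methyl-bearing C4 should then trail behind, and the forecaster expected the carbon-carbon distance to be the shorter of the two at the transition state. The forecaster judged the alkene neither strongly electron-rich nor strongly electron-poor, and it judged the sulfine a moderately reactive dipole. It concluded that the barrier from the complex should fall in the range typical of dipolar additions to unactivated alkenes. The forecaster reasoned that both forming bonds would still be long at the transition state, and that the ring would still be some way from closed. It committed to an early transition state.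

Now a chemist can turn to the computed saddle point. It has a single imaginary frequency of 439i cm-1, and the path runs in one stage. On the carbon side, the optimised structure has C8-C3 at 2.23 Å at the transition state. The forecast of 2.22 Å for C8-C3 was 0.01 Å too short, which counts as a hit. On the oxygen side, the same structure has O6-C4 at 2.20 Å. The forecast of 2.40 Å for O6-C4 was 0.20 Å too long. The closed ring, for comparison, has C8-C3 at 1.55 Å at the product end of the path and O6-C4 at 1.43 Å.

How much bonding is there at the saddle point? By bond order is meant the Wiberg bond order in the IAO basis, by charge the IAO charge, at B3LYP-D3(BJ)/def2-SVP. The two new contacts carry C8-C3 with a bond order of 0.37 at the transition state and O6-C4 with a bond order of 0.31. The bonds already present appear as C3-C4 with a bond order of 1.46, C8-S1 with a bond order of 1.36 and S1-O6 with a bond order of 1.14. As for progress, C8-C3 stands at 37% of its change in bond order, and O6-C4 stands at 32% of its change in bond order. The two forming bonds have made 35% of their change in bond order on average, with a synchronicity of 0.93 at the transition state. The blind forecast that the transition state would be early holds: the transition state is early.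

Which way do the electrons go between the two molecules? Partner B brings the HOMO of partner B at -6.4 eV at B3LYP-D3(BJ)/def2-SVP, and partner A brings the LUMO of partner A at -2.3 eV at B3LYP-D3(BJ)/def2-SVP. The gap from the HOMO of partner B to the LUMO of partner A at B3LYP-D3(BJ)/def2-SVP, 4.1 eV, is smaller than the gap from the HOMO of partner A to the LUMO of partner B at B3LYP-D3(BJ)/def2-SVP, 6.1 eV. In the calculation, partner B has given up 0.09 e of charge at the transition state, and partner A has taken up 0.09 e of charge at the transition state.

That leaves the energy bill, the part a chemist planning this step cares about. The level is ωB97M-V/def2-TZVP//B3LYP-D3(BJ)/def2-SVP in the gas phase and the energies are given in electronic energy, unless something else is named; a barrier is counted from the complex of the two partners. Both molecules must change shape to reach the saddle point. The electronic distortion energy of partner B at B3LYP-D3(BJ)/def2-SVP in the gas phase, 8.3 kcal/mol, is smaller than that of partner A, 14.1 kcal/mol. The 14.1 kcal/mol of electronic energy to distort partner A, the 8.3 kcal/mol of electronic energy to distort partner B and the electronic interaction energy of -13.5 kcal/mol between them add up to the barrier of 8.9 kcal/mol in electronic energy above the separated molecules at B3LYP-D3(BJ)/def2-SVP in the gas phase. Closing the ring brings a -30.0 kcal/mol reaction energy in electronic energy between the minima at the two ends of the path at ωB97M-V/def2-TZVP//B3LYP-D3(BJ)/def2-SVP in the gas phase. The step itself faces a barrier in electronic energy above the complex of the two partners at ωB97M-V/def2-TZVP//B3LYP-D3(BJ)/def2-SVP in the gas phase that comes to 24.7 kcal/mol. The blind forecast of 19.5 kcal/mol for the barrier in electronic energy above the complex of the two partners at ωB97M-V/def2-TZVP//B3LYP-D3(BJ)/def2-SVP in the gas phase was 5.2 kcal/mol too low.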